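A: The one bond to make in `C[C:7](=[CH2:9])[CH-:6][N+:8](CC#N)=[CH2:3]>>C[C:7]1=[CH:6][N:8](CC#N)[CH2:3][CH2:9]1` is C3-C9, and the drawing breaks none outright.

B: What else changes in the drawing?

A: N8-C3 drops to a single bond. C7-C9 drops to a single bond. C6-C7 rises to a double bond. The atoms C3, C9, C7, C6 and N8 make up the five-membered ring of the product, with the methyl group on C7 and the cyanomethyl group on N8.

As drawn, from left to right, this step is a 1,5-electrocyclisation of a C-vinyl azomethine ylide.

B: Where was the geometry found?

A: The saddle point and the minima on both sides were optimised at B3LYP-D3(BJ)/def2-SVP. Every other level here is a single point on those geometries.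

B: Then the questions are open. How high is the barrier, what is the reaction energy, and how far does each number differ from level to level?

A: What follows is electronic energy at B3LYP-D3(BJ)/def2-SVP in the gas phase wherever nothing else is named, with each barrier counted from the reactant at its lowest located minimum. The calculation gives the step a 9.6 kcal/mol barrier in electronic energy above the reactant at its lowest located minimum at B3LYP-D3(BJ)/def2-SVP in the gas phase. Beside it stands a reaction energy in electronic energy between the reactant and the product, each at its lowest located minimum at B3LYP-D3(BJ)/def2-SVP in the gas phase that comes to -43.8 kcal/mol.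

B: What does B3LYP/6-31G(d) give?

A: The step faces a 9.2 kcal/mol barrier in electronic energy above the reactant at its lowest located minimum at B3LYP/6-31G(d)//B3LYP-D3(BJ)/def2-SVP in the gas phase. It comes with a reaction energy in electronic energy between the reactant and the product, each at its lowest located minimum at B3LYP/6-31G(d)//B3LYP-D3(BJ)/def2-SVP in the gas phase that comes to -46.4 kcal/mol. Set against B3LYP-D3(BJ)/def2-SVP, B3LYP/6-31G(d)//B3LYP-D3(BJ)/def2-SVP moves the barrier, counted from the reactant at its lowest located minimum, by 0.4 kcal/mol, which counts as about the same, both in electronic energy in the gas phase.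

B: Now a different basis set with the geometry's own functional, B3LYP-D3(BJ)/def2-TZVP.

A: This single point has a 10.3 kcal/mol barrier in electronic energy above the reactant at its lowest located minimum at B3LYP-D3(BJ)/def2-TZVP//B3LYP-D3(BJ)/def2-SVP in the gas phase. Beside it stands a reaction energy in electronic energy between the reactant and the product, each at its lowest located minimum at B3LYP-D3(BJ)/def2-TZVP//B3LYP-D3(BJ)/def2-SVP in the gas phase that comes to -40.9 kcal/mol. Set against B3LYP-D3(BJ)/def2-SVP, B3LYP-D3(BJ)/def2-TZVP//B3LYP-D3(BJ)/def2-SVP moves the barrier, counted from the reactant at its lowest located minimum, by 0.7 kcal/mol, which counts as about the same, both in electronic energy in the gas phase.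

B: On to the next level, then: what of PBE0-D3(BJ)/def2-SVP?

A: The step faces an 8.6 kcal/mol barrier in electronic energy above the reactant at its lowest located minimum at PBE0-D3(BJ)/def2-SVP//B3LYP-D3(BJ)/def2-SVP in the gas phase. It comes with a reaction energy in electronic energy between the reactant and the product, each at its lowest located minimum at PBE0-D3(BJ)/def2-SVP//B3LYP-D3(BJ)/def2-SVP in the gas phase that comes to -50.2 kcal/mol. Set against B3LYP-D3(BJ)/def2-SVP, PBE0-D3(BJ)/def2-SVP//B3LYP-D3(BJ)/def2-SVP moves the barrier, counted from the reactant at its lowest located minimum, by 1.0 kcal/mol, which counts as about the same, both in electronic energy in the gas phase.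

B: And PBE0-D3(BJ)/def2-TZVP?

A: This single point has a 9.3 kcal/mol barrier in electronic energy above the reactant at its lowest located minimum at PBE0-D3(BJ)/def2-TZVP//B3LYP-D3(BJ)/def2-SVP in the gas phase. Beside it stands a reaction energy in electronic energy between the reactant and the product, each at its lowest located minimum at PBE0-D3(BJ)/def2-TZVP//B3LYP-D3(BJ)/def2-SVP in the gas phase that comes to -47.7 kcal/mol. Set against B3LYP-D3(BJ)/def2-SVP, PBE0-D3(BJ)/def2-TZVP//B3LYP-D3(BJ)/def2-SVP moves the barrier, counted from the reactant at its lowest located minimum, by 0.3 kcal/mol, which counts as about the same, both in electronic energy in the gas phase.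

B: One level remains, ωB97X-D/def2-SVP. What does it give?

A: The step faces an 8.9 kcal/mol barrier in electronic energy above the reactant at its lowest located minimum at ωB97X-D/def2-SVP//B3LYP-D3(BJ)/def2-SVP in the gas phase. It comes with a reaction energy in electronic energy between the reactant and the product, each at its lowest located minimum at ωB97X-D/def2-SVP//B3LYP-D3(BJ)/def2-SVP in the gas phase that comes to -52.3 kcal/mol. Set against B3LYP-D3(BJ)/def2-SVP, ωB97X-D/def2-SVP//B3LYP-D3(BJ)/def2-SVP moves the barrier, counted from the reactant at its lowest located minimum, by 0.7 kcal/mol, which counts as about the same, both in electronic energy in the gas phase.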